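In `C[C:9]#[N+:5][N-:8]/[C:1](C)=[N:7]/c1cccnc1>>C[c:9]1[n:5][n:8][c:1](C)[n:7]1-c1cccnc1`, which bonds have to be made and broken among C9, N5, N8, C1 and N7, and how high is the barrier?

As drawn, from left to right, this step is a ring closure of an N-imidoyl nitrile imine to a 4H-1,2,4-triazole.

One bond has to be made, C9-N7, and none has to be broken outright; the other changes are changes of bond order. In the reactant, an open chain runs from C9 through N5 and N8 to C1 and on to N7. C9 carries a methyl group and is triply bonded to N5, which holds the formal positive charge. N8 holds the formal negative charge and is singly bonded to C1. C1 also carries a methyl group and is doubly bonded to N7, and N7 carries the pyridyl group. In the Kekulé form of the product, C9-N5 drops to a double bond, N8-C1 rises to a double bond, and C1-N7 drops to a single bond. What is new is the five-membered ring closed by C9-N7, with both formal charges gone, and N7 now bears C9, C1 and the pyridine carbon.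

Counted from the reactant at its lowest located minimum: electronic energies, gas phase, geometries from B3LYP-D3(BJ)/def2-SVP throughout. From B3LYP-D3(BJ)/def2-SVP to B3LYP-D3(BJ)/def2-TZVP this step's barrier goes from 5.3 kcal/mol to 5.1 kcal/mol: by -0.2 kcal/mol. The moves of 65 steps computed alike in its class have the median -0.2 kcal/mol; between -0.5 kcal/mol and +0.2 kcal/mol fall eight of ten moves: this step lies inside that span. The class's median move is small, -0.2 kcal/mol, so it is the allowance that counts; what carries over to a next step computed alike is the barrier at B3LYP-D3(BJ)/def2-SVP plus the class's median, with an allowance of 0.4 kcal/mol, as an estimate of the barrier at B3LYP-D3(BJ)/def2-TZVP: for eight of ten or more of the counted steps the allowance was enough. Left as it stands, this step's 5.3 kcal/mol at B3LYP-D3(BJ)/def2-SVP lies 0.2 kcal/mol from its barrier at B3LYP-D3(BJ)/def2-TZVP; adding the median gives 5.1 kcal/mol and leaves 0.0 kcal/mol: within the allowance. This step is itself among the 65 steps counted.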